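In the reaction `C/[CH:4]=[CH:2]/[CH:6]=[CH:5]/CO.CNC(=O)[CH:8]=[CH2:7]>>CNC(=O)[C@@H:8]1[C@@H:5](CO)[CH:6]=[CH:2][C@@H:4](C)[CH2:7]1`, a methyl group sits on C4, a hydroxymethyl group on C5 and a methylcarbamoyl group on C8.

Which bonds must change? C4-C7 and C5-C8 form, two new bonds that close a six-membered ring. C2-C6 rises to a double bond. C4-C2 drops to a single bond, C6-C5 drops to a single bond and C7-C8 drops to a single bond.

As drawn, from left to right, this step is a Diels-Alder reaction.

What should the barrier depend on? The forecaster reasoned that the two alkyl-type groups would make the diene slightly electron-rich, and that the amide carbonyl would make the alkene slightly electron-poor. It judged the gain from this match small, because a secondary amide should be a weaker acceptor than an ester or aldehyde. Substituents on both diene ends should cost a little at the forming bonds.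

What should the step release? The forecaster argued that two pi bonds would become two sigma bonds in a new ring, and that this should be strongly exothermic. It expected the alkyl groups on that ring to add slightly to the release. A weak contact between hydroxyl and carbonyl in the product might add a little more.

How high is the barrier? The transition state is exo, with the amide carbonyl s-cis to the C7-C8 double bond, and its reacting atoms form a ring of six atoms. Energies are given in electronic energy at ωB97M-V/def2-TZVP//B3LYP-D3(BJ)/def2-SVP in the gas phase and a barrier is counted from the separated molecules, unless something else is named. The saddle point carries a 16.8 kcal/mol barrier at ωB97M-V/def2-TZVP//B3LYP-D3(BJ)/def2-SVP in the gas phase, in electronic energy, above the separated molecules. The blind forecast of 21.0 kcal/mol for the barrier in electronic energy above the separated molecules at ωB97M-V/def2-TZVP//B3LYP-D3(BJ)/def2-SVP in the gas phase proved 4.2 kcal/mol too high.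

What becomes of that number in other kinds of energy? Zero-point energy comes in with a 19.1 kcal/mol barrier at ωB97M-V/def2-TZVP//B3LYP-D3(BJ)/def2-SVP in the gas phase, in electronic energy with zero-point energy, above the separated molecules. Enthalpy gives an 18.0 kcal/mol barrier at ωB97M-V/def2-TZVP//B3LYP-D3(BJ)/def2-SVP in the gas phase, in enthalpy, above the separated molecules. Free energy gives a 33.6 kcal/mol barrier at ωB97M-V/def2-TZVP//B3LYP-D3(BJ)/def2-SVP in the gas phase, in free energy (harmonic, 1 atm), above the separated molecules.

The treatment of low modes after Grimme gives each vibration an entropy between that of a harmonic oscillator and that of a free rotor, closer to the rotor the softer the vibration, while zero-point energy and enthalpy stay harmonic. This treatment brings a 33.8 kcal/mol barrier at ωB97M-V/def2-TZVP//B3LYP-D3(BJ)/def2-SVP in the gas phase, in free energy (low modes after Grimme, 1 atm), above the separated molecules.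

What does the standard state do? The harmonic treatment now stands at a 31.7 kcal/mol barrier at ωB97M-V/def2-TZVP//B3LYP-D3(BJ)/def2-SVP in the gas phase, in free energy (harmonic, 1 M), above the separated molecules. The treatment after Grimme stands at a 31.9 kcal/mol barrier at ωB97M-V/def2-TZVP//B3LYP-D3(BJ)/def2-SVP in the gas phase, in free energy (low modes after Grimme, 1 M), above the separated molecules.

What do other levels say of the same geometries? Level after level on the same structures (the saddle point and the minima on both sides, from B3LYP-D3(BJ)/def2-SVP), the barrier in electronic energy above the separated molecules in the gas phase reads 9.2 kcal/mol at B3LYP-D3(BJ)/def2-SVP, 22.3 kcal/mol at B3LYP/6-31G(d), 9.3 kcal/mol at B3LYP-D3(BJ)/6-31G(d), 14.1 kcal/mol at M06-2X/6-311+G(d,p) and 16.8 kcal/mol at ωB97M-V/def2-TZVP. In electronic energy in the gas phase, the change from B3LYP-D3(BJ)/def2-SVP to B3LYP/6-31G(d)//B3LYP-D3(BJ)/def2-SVP raises the barrier, counted from the separated molecules, by 13.1 kcal/mol. In electronic energy in the gas phase, the change from B3LYP-D3(BJ)/def2-SVP to B3LYP-D3(BJ)/6-31G(d)//B3LYP-D3(BJ)/def2-SVP moves the barrier, counted from the separated molecules, by 0.1 kcal/mol: the two values count as about the same. In electronic energy in the gas phase, the change from B3LYP-D3(BJ)/def2-SVP to M06-2X/6-311+G(d,p)//B3LYP-D3(BJ)/def2-SVP raises the barrier, counted from the separated molecules, by 4.9 kcal/mol.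

Where does the step lead? On the reaction energy, the blind forecast of -38.0 kcal/mol for the reaction energy in electronic energy between the separate, relaxed molecules of the two sides at ωB97M-V/def2-TZVP//B3LYP-D3(BJ)/def2-SVP in the gas phase proved 8.7 kcal/mol too high. The calculation finds a reaction energy of -46.7 kcal/mol at ωB97M-V/def2-TZVP//B3LYP-D3(BJ)/def2-SVP in the gas phase, in electronic energy, between the separate, relaxed molecules of the two sides. It also finds a reaction energy of -36.0 kcal/mol at ωB97M-V/def2-TZVP//B3LYP-D3(BJ)/def2-SVP in the gas phase, in electronic energy, between the minima at the two ends of the path. Beside this stands a reaction energy of -30.9 kcal/mol at B3LYP-D3(BJ)/def2-SVP in the gas phase, in electronic energy, between the minima at the two ends of the path.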